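`O[CH:1]=[CH2:4].[H]/N=[C:2](/N)[CH:8]=O`

The forecaster thought at once of a four-centre exchange. It pictured C1, C2, C4 and C8 as a closed array in which the formyl carbon would shift from one partner onto the other. The forecaster reasoned that a shift of this kind is electronically disfavoured, so that the barrier should be high.

What are the structures? The enol is `O[CH:1]=[CH2:4]`, with the hydroxyl group on C1 and a methylene group at C4. The second reactant is `[H]/N=[C:2](/N)[CH:8]=O`, in which C2 bears the two nitrogen atoms and is bonded to the formyl carbon C8. The product is one molecule, `[H]/N=[C:2](/N)[CH:1](O)[CH2:4][CH:8]=O`. Between the reactant and product pictures, C1-C2 forms, C4-C8 forms and C2-C8 breaks, while C1-C4 drops to a single bond.

What would temper the barrier? The forecaster argued that the hydroxyl group should make C1 a strong nucleophile (a mistake, since the enol's nucleophilic carbon is C4), and that the nitrogen atoms should make C2 an electrophile. It reasoned that this supposed polarity would bring the barrier below that of a hydrocarbon shift. The forecaster thought that the barrier could not be small, since a carbon-carbon single bond would have to break within the four-membered array.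

How did the forecaster picture the two new bonds at the saddle point? It expected C1-C2 to be fairly advanced there and therefore the closer contact. It expected C4-C8 to be the longer contact, with C8 expected to remain partly attached to C2.

Where would the saddle point stand between the two sides? The forecaster judged that two forming bonds and one breaking bond in one array should give a central transition state.

The energies are electronic energies at B3LYP-D3/TZVP in the gas phase, each side as the set optimised it, each molecule on its own: the energies and the saddle point come from the RGD1 data set, which assigned the saddle point to this reaction with a trained classifier and reports no path followed from it at a DFT level. Ours are the bond orders (Wiberg, IAO basis) and the IAO charges, at B3LYP-D3(BJ)/def2-SVP on the set's geometries.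

How long is the bond between the enol carbon and the amidine carbon? The optimised saddle point, whose reacting atoms form a ring of four atoms, has C1-C2 at 2.33 Å at the transition state. On this distance, the forecast of 2.10 Å for C1-C2 was 0.23 Å too short.

What of the contact between the methylene carbon and the formyl carbon? The same structure shows C4-C8 at 1.62 Å. The forecast of 2.30 Å for C4-C8 was 0.68 Å too long.

And the bond that breaks? It appears as C2-C8 at 1.91 Å, with a bond order of 0.52 for C2-C8.

How far has each bond come in bond order? For the two new bonds, C1-C2 has made 21% of its change in bond order, and C4-C8 has made 78% of its change in bond order. For the breaking bond, C2-C8 has made 46% of its change in bond order. The former double bond of the enol carries a bond order of 1.12 for C1-C4. At the transition state, C4-C8 is further along than C1-C2. The spread among the bonds is expressed by a synchronicity of 0.69 at the transition state.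

Where does that place the saddle point? On average the three forming and breaking bonds stand at 48% of their change in bond order at the transition state. As to its position, the blind forecast that the transition state would be central holds: the saddle point is central.

What do the energies say? The calculation gives a reaction energy that comes to -24.8 kcal/mol. The way back meets a reverse barrier above the product that comes to 69.7 kcal/mol. In the forward direction the computed climb is a barrier above the separate reactants that comes to 44.9 kcal/mol. Concerning that height: the blind forecast of 38.0 kcal/mol for the barrier was 6.9 kcal/mol too low.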